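The bonds to be made and broken can be read, label by label, off the drawing: `c1coc([C:3](/[CH:6]=[CH:8]/CCC[CH:5]=[CH2:9])=[CH2:1])n1>>c1coc([C:3]2=[CH:6][C@H:8]3CCC[C@H:5]3[CH2:9][CH2:1]2)n1`. As drawn, from left to right, this step is an intramolecular Diels-Alder reaction. Two bonds have to be made, C8-C5 and C1-C9, and no bond breaks outright; what gives way is three double bonds. All of it happens inside one molecule, an open chain with a ring on it. The reactant has two separate unsaturated parts. One is a pair of double bonds, C3-C1 and C8-C6, joined by the single bond C6-C3. C1 is a bare methylene end. C3 has no hydrogen and bears the one substituent of the molecule, an oxazole ring attached through the carbon between its oxygen and its nitrogen. C6 carries one hydrogen. C8 carries one hydrogen and the tether, a chain of three methylene groups, and the double bond C8-C6 is drawn trans, with C3 and the tether on opposite sides. The other end of the tether is C5, which carries one hydrogen and is double-bonded to C9, a methylene end with nothing else on it. C8-C5 closes between the two atoms that hold the tether, and C1-C9 closes between the two methylene ends. C3-C1 drops to a single bond, C8-C6 drops to a single bond, C5-C9 drops to a single bond, and C6-C3 rises to a double bond. The product has a new six-membered ring of C1, C3, C6, C8, C5 and C9, fused along C8-C5 to a new five-membered ring that holds the tether; the oxazole stays on C3, now an alkene carbon, and C8 and C5 are ring-fusion carbons with one hydrogen each. Gas phase, electronic energies, barriers from the reactant at its lowest located minimum; the geometries come from B3LYP-D3(BJ)/def2-SVP. From B3LYP/def2-SVP to B3LYP-D3(BJ)/def2-SVP this step's barrier goes from 24.0 kcal/mol to 18.3 kcal/mol: by -5.7 kcal/mol. Among the 329 steps of its class computed alike the median move is -7.3 kcal/mol; between -9.0 kcal/mol and -4.6 kcal/mol lie eight of ten: this step lies inside that span. Add the class's median to a barrier at B3LYP/def2-SVP: in eight of ten or more of these steps the sum lay within 2.7 kcal/mol of the barrier at B3LYP-D3(BJ)/def2-SVP; on a next step of the class allow for as much. For this step too the sum came within the allowance: 16.7 kcal/mol, 1.6 kcal/mol from its barrier at B3LYP-D3(BJ)/def2-SVP.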